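`C[C:7](/[CH:8]=[C:6](/c1ccc(Br)cc1)[CH:4]=[CH2:1])=[C:2]=O`

Which bonds between C1, C2, C4, C6, C7 and C8 have to be made and broken in `C[C:7](/[CH:8]=[C:6](/c1ccc(Br)cc1)[CH:4]=[CH2:1])=[C:2]=O>>C[C:7]1=[CH:8][C:6](c2ccc(Br)cc2)=[CH:4][CH2:1][C:2]1=O`?

The step drawn here, read from left to right, is a six-electron ring closure of a dienylketene to a cyclohexa-2,4-dienone.

The answer starts at C2-C1, the one bond that forms: it joins the ketene carbon C2, which carries the oxygen, to the methylene end of the chain, C1. No bond breaks outright as drawn. Three double bonds of the left side are gone: C2-C7 drops to a single bond, C8-C6 drops to a single bond, and C4-C1 drops to a single bond. Two new double bonds stand on the right side: C7-C8 rises to a double bond, and C6-C4 rises to a double bond.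

The left side is a single open-chain molecule, a ketene whose cumulated carbons are C2 and C7, with a conjugated chain of alternating double and single bonds through C8, C6, C4 and C1. The C8-C6 double bond is drawn with C7 and C4 on the same side. The right side is a single molecule too, a six-membered carbocyclic ketone. In it C2 is the ketone carbon and C1 is a ring methylene carbon. Of the reacting atoms, C7 carries a methyl group and C6 a para-bromophenyl group, while C8 and C4 each carry one hydrogen and C1 carries two.

Each reaction energy is the difference between the minima at the two ends of the path: what the product side has, less what the reactant side has; a single level serves throughout, B3LYP-D3(BJ)/def2-SVP in the gas phase, for geometries and harmonic frequencies too; in this class one molecule becomes another; 298.15 K, every species an ideal gas at 1 atm. The correction of this step is +2.8 kcal/mol: its reaction energy is -33.1 kcal/mol in electronic energy and -30.3 kcal/mol in free energy. By itself the entropy term is +2.0 kcal/mol: no molecule is gained or lost, so little free motion is traded for vibration or back; the remaining +0.8 kcal/mol of the correction comes from zero-point energy and thermal enthalpy. Across all classes, over 550 computed steps in which one molecule becomes another (none larger than 23 non-hydrogen atoms), the middle one of the corrections is +0.7 kcal/mol; four in five stay between -1.8 kcal/mol and +3.6 kcal/mol; for any such step of a class not counted here: add 0.7 kcal/mol to its electronic reaction energy; margin 2.9 kcal/mol. The 67 steps counted for this class have their median correction at +2.8 kcal/mol, and four in five of the corrections lie between +2.4 kcal/mol and +3.3 kcal/mol; this step lies inside that range. Knowing the class sharpens the estimate: add 2.8 kcal/mol to the electronic reaction energy of a further step to reach the one in free energy, margin 0.5 kcal/mol, that range's farthest reach from its median; neither margin says how accurate a reaction energy is at this level: each measures the spread of the correction. On this step the coarser rule gives -32.4 kcal/mol against -30.3 kcal/mol computed: 2.1 kcal/mol apart, inside the coarser rule's margin of 2.9 kcal/mol. The class's rule on this step: -33.1 kcal/mol plus 2.8 kcal/mol gives -30.3 kcal/mol, which is the computed value to the tenth; the nearer estimate is the class's.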